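How high is the barrier of the rearrangement `C=[c:1]1[c:7](=O)/[c:9]1=[CH:6]/C>>C=[C:1]1[CH:6](C)[C:9]1=[C:7]=O`, and how far does that number differ from level to level?

C1-C6 forms and C7-C1 breaks. C9-C6 drops to a single bond, and C7-C9 rises to a double bond. The reactant as drawn is a three-membered ring of C1, C7 and C9. C7 bears the oxygen, C1 bears a methylene group, and C9 is double-bonded to C6, which carries a methyl group. The product as drawn is a three-membered ring of C1, C6 and C9, and C7 stands outside it, double-bonded to C9 and to the oxygen.

The saddle point, where the reacting atoms form a ring of four atoms, and the minima on both sides were optimised at B3LYP-D3(BJ)/def2-SVP. Both M06-2X/def2-TZVP and ωB97M-V/def2-TZVP are single points on those geometries. What barrier does each level give for this one saddle point? What reaction energy goes with it? And how far does each single point stand from the level of the geometry?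

Throughout, energies are given in electronic energy at B3LYP-D3(BJ)/def2-SVP in the gas phase, unless something else is named, and a barrier is counted from the minimum at the reactant end of the path. The calculation starts from a barrier of 44.1 kcal/mol in electronic energy above the minimum at the reactant end of the path at B3LYP-D3(BJ)/def2-SVP in the gas phase. The first single point gives a barrier of 39.0 kcal/mol in electronic energy above the minimum at the reactant end of the path at M06-2X/def2-TZVP//B3LYP-D3(BJ)/def2-SVP in the gas phase. The second single point yields a barrier of 39.5 kcal/mol in electronic energy above the minimum at the reactant end of the path at ωB97M-V/def2-TZVP//B3LYP-D3(BJ)/def2-SVP in the gas phase.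

Now the two ends of the path. The optimised minima have a reaction energy in electronic energy between the minima at the two ends of the path at B3LYP-D3(BJ)/def2-SVP in the gas phase that comes to -9.5 kcal/mol. The first single point brings a reaction energy in electronic energy between the minima at the two ends of the path at M06-2X/def2-TZVP//B3LYP-D3(BJ)/def2-SVP in the gas phase that comes to -12.6 kcal/mol. The second single point brings a reaction energy in electronic energy between the minima at the two ends of the path at ωB97M-V/def2-TZVP//B3LYP-D3(BJ)/def2-SVP in the gas phase that comes to -11.4 kcal/mol.

That leaves the shifts in the barrier, taken in the same order. For the first single point, set against B3LYP-D3(BJ)/def2-SVP, M06-2X/def2-TZVP//B3LYP-D3(BJ)/def2-SVP lowers the barrier, counted from the minimum at the reactant end of the path, by 5.1 kcal/mol, both in electronic energy in the gas phase. For the second single point, set against B3LYP-D3(BJ)/def2-SVP, ωB97M-V/def2-TZVP//B3LYP-D3(BJ)/def2-SVP lowers the barrier, counted from the minimum at the reactant end of the path, by 4.6 kcal/mol, both in electronic energy in the gas phase.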